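A: Start with the structures as drawn. The hydroxy member is `N/[C:4](O)=[C:8](\N)[C:1](=[O:9])[OH:3]`, the methyl member is `C/[C:4](N)=[C:8](/N)[C:1](=[O:9])[OH:3]`. In each, C1 is the acid carbon and bears O9 and the hydroxyl oxygen O3. C8 sits beside it with an amino group, and C4 is joined to C8 by the drawn double bond and carries an amino group as well.

B: And the group that varies?

A: It stands on C4 itself, the atom that receives O3. C4-O3 forms and C1-O3 breaks, and the acid end is left as a ketene, as in `N[C:8](=[C:1]=[O:9])[C:4](N)(O)[OH:3]`. Four of the labelled atoms make the ring at the transition state, with O9 outside it.

B: What would one say from the drawings alone?

A: The forecaster reasoned that C4 should take on positive character as O3 arrives. It thought a hydroxy group would share a lone pair with that carbon, whereas methyl was expected to offer only weak support. The forecaster argued that stronger conjugation in the hydroxy reactant would take back part of the gain. It expected the hydroxy member to keep the easier passage all the same.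

B: Before any energy, the convention, please.

A: For all that comes now, the level is ωB97M-V/def2-TZVP//B3LYP-D3(BJ)/def2-SVP in the gas phase and the energies are given in electronic energy, unless something else is named; a barrier is counted from the minimum at the reactant end of the path. On the order of the two members, the blind forecast that the hydroxy member would have the lower barrier does not hold: the barrier in electronic energy above the minimum at the reactant end of the path at ωB97M-V/def2-TZVP//B3LYP-D3(BJ)/def2-SVP in the gas phase for the hydroxy member, 57.7 kcal/mol, is higher than that for the methyl member, 55.4 kcal/mol.

B: And the size of the difference?

A: The blind forecast of 4.0 kcal/mol for the gap by which the hydroxy member would lie below the other, both barriers taken in electronic energy above the minimum at the reactant end of the path at ωB97M-V/def2-TZVP//B3LYP-D3(BJ)/def2-SVP in the gas phase, came out 6.3 kcal/mol too large. Stated from one member to the other, the barrier in electronic energy above the minimum at the reactant end of the path at ωB97M-V/def2-TZVP//B3LYP-D3(BJ)/def2-SVP in the gas phase of the hydroxy member lies 2.3 kcal/mol above that of the methyl member.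

B: The varied group stands on C4. What does the new bond to that carbon look like at the saddle point?

A: In the optimised structures, C4-O3 at the transition state of the hydroxy member, 1.80 Å, is shorter than that bond at the transition state of the methyl member, 1.85 Å.

B: Then the bond that O3 gives up.

A: There, C1-O3 at the transition state of the methyl member, 1.70 Å, is shorter than that bond at the transition state of the hydroxy member, 1.75 Å.

B: How do the two bonds share the change overall?

A: One note on terms: the bond orders are of Wiberg's kind, in the IAO basis, at B3LYP-D3(BJ)/def2-SVP. By that count, the two members are about the same in the mean share of their change in bond order that the two forming and breaking bonds have made and the synchronicity, all at the transition state. As for the place on the path, the transition state is central in both members.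

B: Where does the step end in each case?

A: At the product side, the reaction energy in electronic energy between the minima at the two ends of the path at ωB97M-V/def2-TZVP//B3LYP-D3(BJ)/def2-SVP in the gas phase for the hydroxy member, 37.5 kcal/mol, is higher than that for the methyl member, 35.3 kcal/mol.

B: What do the barriers come to with the method of the geometries alone?

A: The hydroxy member shows a barrier for the hydroxy member of 60.9 kcal/mol in electronic energy above the minimum at the reactant end of the path at B3LYP-D3(BJ)/def2-SVP in the gas phase. The methyl member has a barrier for the methyl member of 57.0 kcal/mol in electronic energy above the minimum at the reactant end of the path at B3LYP-D3(BJ)/def2-SVP in the gas phase.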